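Let us put the step on the board: `CC/[N:6]=[C:3](\C)[N-:8][N+:4]#[C:2]C>>CC[n:6]1[c:2](C)[n:4][n:8][c:3]1C`.

One new bond has to be made, C2-N6, and no bond is marked as breaking. As drawn, from left to right, this step is a ring closure of an N-imidoyl nitrile imine to a 4H-1,2,4-triazole. Let us walk along the chain of the reactant. C2 carries a methyl group and is triply bonded to N4, which bears the formal positive charge. N4 is joined to N8, which bears the formal negative charge. N8 is joined to C3, which carries the second methyl group and is double-bonded to N6, and N6 carries the ethyl group. C2 and N6 are the two ends of this chain, so C2-N6 closes a ring. The drawn product has a five-membered ring. On the left, C2-N4 is a triple bond, C3-N6 a double bond and N8-C3 a single bond; on the right, all three are ring bonds.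

That leaves us with questions. How far apart are C2 and N6 at the saddle point? How far has the new bond come there, and what has become of the other three? Does charge move on C2 or N6 as they approach? How high is the climb, and where does the step end?

By bond order is meant the Wiberg bond order in the IAO basis, by charge the IAO charge, at B3LYP-D3(BJ)/def2-SVP. The optimised saddle point has a single imaginary frequency of 202i cm-1, and it holds C2-N6 at 2.49 Å at the transition state. The product has C2-N6 at 1.38 Å at the product end of the path. C2-N6 has covered 11% of the way to its product bond order at the transition state, with a bond order of 0.18 for C2-N6. For the three bonds drawn differently on the two sides, the calculation finds a bond order of 2.27 for C2-N4, a bond order of 1.69 for C3-N6 and a bond order of 1.17 for N8-C3.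

Now we look at the two ends of the new bond. The calculation places 0.08 e on C2 at the reactant end of the path and 0.14 e on C2 at the transition state. At the other end it places -0.39 e on N6 at the reactant end of the path and -0.38 e on N6 at the transition state.

Where does this put the saddle point on the path? This is an early transition state. The path has a single stage.

Now we turn to the energies. What follows is electronic energy at ωB97M-V/def2-TZVP on geometries from B3LYP-D3(BJ)/def2-SVP in the gas phase wherever nothing else is named, with each barrier counted from the minimum at the reactant end of the path. The climb comes out as a 3.4 kcal/mol barrier in electronic energy above the minimum at the reactant end of the path at ωB97M-V/def2-TZVP//B3LYP-D3(BJ)/def2-SVP in the gas phase. The step ends with a -64.0 kcal/mol reaction energy in electronic energy between the minima at the two ends of the path at ωB97M-V/def2-TZVP//B3LYP-D3(BJ)/def2-SVP in the gas phase.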